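`CO[C:2]1=[CH:6][C@H:10]2[C:9](=O)[O:1][C@@H:8]1[C:7](C)=[C:3]2C(F)(F)F`

Notes to self, one swap. The only difference between the two reactants is the group on C3: a trifluoromethyl group in one member, a bromo group in the other. The trifluoromethyl reactant is `COC1=C[C@H]2C(=O)O[C@@H]1C(C)=C2C(F)(F)F` and the bromo reactant is `COC1=C[C@H]2C(=O)O[C@@H]1C(C)=C2Br`. The trifluoromethyl reaction as drawn, with labels, is `CO[C:2]1=[CH:6][C@H:10]2[C:9](=O)[O:1][C@@H:8]1[C:7](C)=[C:3]2C(F)(F)F>>CO[c:2]1[cH:6][cH:10][c:3](C(F)(F)F)[c:7](C)[cH:8]1.O=[C:9]=[O:1]`. The bromo member goes the same way, from `CO[C:2]1=[CH:6][C@H:10]2[C:9](=O)[O:1][C@@H:8]1[C:7](C)=[C:3]2Br` to `COc1ccc(Br)c(C)c1` and carbon dioxide.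

Reading the labels: C9 and O1 link C10 to C8 across the carbon ring, C2 carries the methoxy group and C7 the methyl group. Two bonds break, C10-C9 and C8-O1, and C9 and O1 leave as carbon dioxide. In the product ring C6-C2 and C3-C7 are no longer plain double bonds, while C10-C6, C10-C3, C2-C8 and C8-C7 gain double-bond character; in the departing carbon dioxide, C9-O1 goes from a single to a double bond.

Where does the swapped group sit, then? C3 makes and breaks no bond as drawn, but two of its ring bonds change order. It is bonded directly to C10, an atom that loses a bond. C7 stands between C3 and C8, the other atom that loses a bond.

Open questions for this pair. What does the swap do to the barrier? What happens at C10-C9, the breaking bond beside the group? What happens at C8-O1, one atom further off? Where does each reaction end?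

Conventions for everything below: barriers are counted from the reactant at its lowest located minimum; unless something else is named they are given in electronic energy, in the gas phase, at ωB97M-V/def2-TZVP//B3LYP-D3(BJ)/def2-SVP. On the barrier, from the trifluoromethyl member to the bromo member the barrier in electronic energy above the reactant at its lowest located minimum at ωB97M-V/def2-TZVP//B3LYP-D3(BJ)/def2-SVP in the gas phase goes down by 1.4 kcal/mol, from 24.5 kcal/mol to 23.1 kcal/mol.

Now the transition states, one breaking bond at a time: C10-C9, then C8-O1. For progress along a bond, by bond order is meant the Wiberg bond order in the IAO basis, at B3LYP-D3(BJ)/def2-SVP. Setting the two members side by side, the two members are about the same in the C10-C9 distance, the C8-O1 distance, the share of its change in bond order that C10-C9 has made and the share of its change in bond order that C8-O1 has made, all at the transition state.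

Next, the two breaking bonds inside each transition state. In the calculation, C8-O1 is further along than C10-C9 at the transition state of the trifluoromethyl member. Turning to the other member, at the transition state of the bromo member, C8-O1 is further along than C10-C9.

Then the end of the step, with the substituted ring and carbon dioxide as separate molecules: the reaction energy in electronic energy between the separate, relaxed molecules of the two sides at ωB97M-V/def2-TZVP//B3LYP-D3(BJ)/def2-SVP in the gas phase for the trifluoromethyl member, -42.4 kcal/mol, is lower than that for the bromo member, -41.1 kcal/mol.

To see how far the effect hangs on the method, note that the barrier in electronic energy above the reactant at its lowest located minimum at B3LYP-D3(BJ)/def2-SVP in the gas phase for the trifluoromethyl member, 19.1 kcal/mol, is higher than that for the bromo member, 17.9 kcal/mol.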